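`N#C[C:6]#[N+:5][O-:4].COC(=O)[C:1](NC(C)=O)=[CH2:8]`

Notes to self on the bonds in play. C6-C8 forms and O4-C1 forms; nothing is broken outright as drawn. Inside the partners, C6-N5 drops from a triple to a double bond, and C8-C1 drops to a single bond. The whole thing with labels: `N#C[C:6]#[N+:5][O-:4].COC(=O)[C:1](NC(C)=O)=[CH2:8]>>COC(=O)[C@@:1]1(NC(C)=O)[O:4][N:5]=[C:6](C#N)[CH2:8]1`.

Who is who. The nitrile oxide is `N#C[C:6]#[N+:5][O-:4]`: C6 carries the cyano group on one side and is triply bonded to N5 on the other, N5 holds the formal positive charge, and O4 at the end holds the formal negative charge. The alkene is `COC(=O)[C:1](NC(C)=O)=[CH2:8]`: C8 is the bare methylene end, while C1 carries both the methyl ester group and the acetamido group. In the product `COC(=O)[C@@:1]1(NC(C)=O)[O:4][N:5]=[C:6](C#N)[CH2:8]1` the atoms C1, O4, N5, C6 and C8 make up a five-membered ring, so C1 ends up as a stereocentre bonded to oxygen, nitrogen and two carbons. C6 keeps its cyano group and sits next to the ring methylene.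

The reacting atoms form a ring of five atoms at the transition state, and the ester carbonyl group is s-trans to the reacting C8-C1 double bond.

Questions to carry along the path. Where do the two pairs of atoms that must join stand at the start of the stretch in which the bonds change, and what does that point cost in energy? How high is the barrier? Do the two new bonds change together or one after the other? And where do both contacts stand once the ring is closing on the oxygen side?

Conventions, so I never have to dig for them again: what follows is electronic energy at B3LYP-D3(BJ)/def2-SVP in the gas phase wherever nothing else is named, with each barrier counted from the complex of the two partners. Also, by bond order is meant the Wiberg bond order in the IAO basis, by charge the IAO charge.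

Start at the reactant end and look at the two gaps, carbon to carbon and oxygen to carbon. In the calculation, at 1% of the stretch of the path in which the bonds change the electronic energy at B3LYP-D3(BJ)/def2-SVP in the gas phase is 7.6 kcal/mol above the complex of the two partners, with C6-C8 at 2.51 Å (bond order 0.07), O4-C1 at 2.79 Å (0.03).

Next thing to pin down is the top of the profile. The saddle point gives a barrier in electronic energy above the complex of the two partners at B3LYP-D3(BJ)/def2-SVP in the gas phase that comes to 11.1 kcal/mol. A single point on the same geometry yields a barrier in electronic energy above the complex of the two partners at ωB97M-V/def2-TZVP//B3LYP-D3(BJ)/def2-SVP in the gas phase that comes to 14.1 kcal/mol.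

Now the sequence question. The two ends of the alkene are drawn very differently, a plain methylene at C8 and a doubly substituted carbon at C1, and the two ends of the nitrile oxide are different elements, so it is worth asking which contact changes when. As for the sequence, along the path O4-C1 lags behind C6-C8.

Finally, move on toward the product side and check the same two contacts again, with an eye on the oxygen end, where the ring still has to be closed at the carbon that bears the ester and the acetamido group. Computed for that stretch, at 74% of the stretch of the path in which the bonds change the electronic energy at B3LYP-D3(BJ)/def2-SVP in the gas phase is 16.5 kcal/mol below the complex of the two partners, with C6-C8 at 1.54 Å (bond order 0.94), O4-C1 at 2.00 Å (0.47).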